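As drawn, the reaction `O=C1C=C(Cl)C(=O)[CH:9]=[CH:4]1.FC(F)(F)[C:1](=[O:7])[O:2][OH:8]>>O=C1C=C(Cl)C(=O)[C@H:9]2[C@@H:4]1[O:8]2.FC(F)(F)[C:1]([OH:7])=[O:2]` has two reacting ring carbons, C4 and C9, each bearing one hydrogen and each joined to a ring carbonyl carbon. The step drawn here, read from left to right, is an epoxidation of an alkene by a peracid (the Prilezhaev reaction).

The alkene partner, `O=C1[CH:4]=[CH:9]C(=O)C(Cl)=C1`, is a chlorinated para-benzoquinone: a six-membered ring with two carbonyl groups in opposite ring positions and two carbon-carbon double bonds. The double bond between C4 and C9 bears no halogen. The chlorine stands on the other ring double bond, on the carbon joined to the carbonyl carbon next to C9. The oxidant, `[O:7]=[C:1]([O:2][OH:8])C(F)(F)F`, is trifluoroperacetic acid. Its C1 carries the trifluoromethyl group, the carbonyl oxygen O7 and the oxygen O2. O2 is joined to O8, and O8 bears H8.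

The oxygen O8 passes to the alkene carbons: C4-O8 and C9-O8 form, while O8-O2 and O8-H8 break. The hydrogen H8 passes to the carbonyl oxygen of the peracid, where H8-O7 forms. Three bonds therefore form and two break. Within the ring of the quinone, C4-C9 drops to a single bond. On the acid side, C1-O7 drops to a single bond and O2-C1 rises to a double bond.

What is new in `O=C1C=C(Cl)C(=O)[C@@H:9]2[O:8][C@H:4]12` is a three-membered ring of C4, C9 and O8, fused to the six-membered ring, with the chlorinated double bond and both ring carbonyl groups still in place. The other product, `[O:2]=[C:1]([OH:7])C(F)(F)F`, is trifluoroacetic acid, with O7 now a hydroxyl oxygen bearing the former H8 and O2 its carbonyl oxygen.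

Both barriers are electronic energies in the gas phase, counted from the separated molecules, on geometries from B3LYP-D3(BJ)/def2-SVP. Between B3LYP-D3(BJ)/def2-SVP and B3LYP-D3(BJ)/def2-TZVP this step's barrier moves by +2.3 kcal/mol: from 13.8 kcal/mol to 16.1 kcal/mol. The 149 steps of its class computed alike show +1.9 kcal/mol in the median for that change, eight of ten between +0.8 kcal/mol and +3.1 kcal/mol: this step lies inside that span. In eight of ten or more of these steps the class's median, added to the barrier at B3LYP-D3(BJ)/def2-SVP, gave the barrier at B3LYP-D3(BJ)/def2-TZVP to within 1.2 kcal/mol: on a next step of the class computed alike allow for that much. Held against this step: the sum, 15.7 kcal/mol, lies 0.4 kcal/mol from the barrier at B3LYP-D3(BJ)/def2-TZVP, 16.1 kcal/mol: inside the allowance.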